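`CC(C)/[CH:7]=[S+:8]/[O-:1].C[C:5]#[C:4]Br>>CC(C)[C@@H:7]1[S:8][O:1][C:4](Br)=[C:5]1C`

`N#CC/[CH:7]=[S+:8]/[O-:1].C[C:5]#[C:4]Br>>C[C:5]1=[C:4](Br)[O:1][S:8][C@H:7]1CC#N`

As drawn, from left to right, either reaction is a 1,3-dipolar cycloaddition of a sulfine (a thiocarbonyl oxide) to an alkyne.

What stays the same in the isopropyl member and the cyanomethyl member is the alkyne and the reacting core of the sulfine. The alkyne carries a bromine on C4 and a methyl group on C5. The sulfine has a carbon-sulfur double bond, C7-S8, with S8 formally positive and the attached oxygen O1 formally negative; C7 also bears one hydrogen. Two bonds form in each reaction: C7-C5 joins the sulfine carbon to the methyl-bearing alkyne carbon, and O1-C4 joins the sulfine oxygen to the bromine-bearing alkyne carbon. As drawn, no bond breaks. C7-S8 drops to a single bond, and C5-C4 drops from a triple to a double bond. The one group that is changed stands directly on C7, an atom that gains a bond: it is an isopropyl group in the isopropyl member and a cyanomethyl group in the cyanomethyl member, where a methylene carbon links C7 to the cyano group. Each product is a five-membered ring of C7, S8, O1, C4 and C5, with a double bond between C4 and C5 and no formal charges; C7 is a stereocentre that holds the changed group.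

All barriers here come from one level, B3LYP-D3(BJ)/def2-SVP, in the gas phase; the two barriers have one kind of zero: the separated molecules; each structure is optimised at B3LYP-D3(BJ)/def2-SVP, and the harmonic frequencies are computed on it at the same level; no lower barrier is named where the two lie within 1.0 kcal/mol; 298.15 K and 1 atm, ideal gas, are the conditions of the free energies; two freely moving molecules have become one body at the saddle point, which trades translation and rotation for vibration, and the free energy counts this trade where the electronic energy does not. The barriers in electronic energy are 14.0 kcal/mol for the isopropyl member and 13.2 kcal/mol for the cyanomethyl member; at 0.8 kcal/mol apart the two are too close to call. For the isopropyl member the barrier in free energy is 27.1 kcal/mol, for the cyanomethyl member it is 25.9 kcal/mol; between the two lies a gap of 1.2 kcal/mol, the cyanomethyl member being the lower. The change from electronic energy to free energy moves the isopropyl member's barrier by +13.1 kcal/mol and the cyanomethyl member's by +12.7 kcal/mol; taken as the cyanomethyl member's barrier less the isopropyl member's, the gap is -0.8 kcal/mol in electronic energy and -1.2 kcal/mol in free energy, a move of 0.4 kcal/mol. For the 562 pairs counted in this class, which 457 reactions make up, by size, the median move is 13.5 kcal/mol for a barrier and 0.4 kcal/mol for a gap, and eight gaps of ten move by 0.7 kcal/mol or less; among the 276 pairs with a called gap in electronic energy the order is the same in free energy for 221, the other way round for none and too close to call for 55; the count holds this pair too. When a further pair of the class is taken up, the gap in electronic energy carries over to free energy as it is, within 0.7 kcal/mol in eight cases of ten; against a gap's 0.4 kcal/mol, a barrier's own median move is 13.5 kcal/mol: twice as much or more; what is counted is how the change of the kind of energy carries through a pair, not the error of the harmonic treatment. This pair's gap moves by 0.4 kcal/mol, within the 0.7 kcal/mol that eight of ten keep; the order of the two is too close to call in electronic energy and called in free energy, with the cyanomethyl member the lower.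

How often such an estimate holds was counted on some computed cases of the class; for further cases it may hold less often.

The def2-SVP basis is too small for the bonds of oxidised sulfur. Outside that comparison, on the same geometries, the more reliable ωB97M-V/def2-TZVP gives electronic barriers of 24.1 kcal/mol for the isopropyl member and 23.5 kcal/mol for the cyanomethyl member.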